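`C/[N:8]=[N+:7](\C)[N-:9]C(=O)C(F)(F)F.c1cc([C:4]#[CH:1])co1`

Which bonds have to be made here, and which have to change their order? Put your finger on N8, N9, C1 and C4 in the reaction as drawn: `C/[N:8]=[N+:7](\C)[N-:9]C(=O)C(F)(F)F.c1cc([C:4]#[CH:1])co1>>C[N:8]1[N:7](C)[N:9](C(=O)C(F)(F)F)[C:4](c2ccoc2)=[CH:1]1`. As drawn, from left to right, this step is a 1,3-dipolar cycloaddition of an azimine to an alkyne.

Start with the azimine, `C/[N:8]=[N+:7](\C)[N-:9]C(=O)C(F)(F)F`. What is it made of? A chain of three nitrogens, N8, N7 and N9. N8 carries a methyl group and stands in a double bond to N7. N7 carries the second methyl group and the formal positive charge. N9, at the other end of the chain, carries the formal negative charge and a trifluoroacetyl group: a carbonyl carbon bonded to N9, doubly bonded to oxygen and bearing a trifluoromethyl group. The molecule as a whole is neutral.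

Now the alkyne, `[CH:1]#[C:4]c1ccoc1`. C1 is its terminal carbon and bears one hydrogen. C4, the inner carbon, bears a furan ring, a ring of five atoms with one oxygen, joined to C4 through a ring carbon that is no neighbour of that oxygen. C1-C4 is drawn as a triple bond.

Which atoms meet? The two ends of the nitrogen chain and the two alkyne carbons: N8 with C1, N9 with C4. So two bonds form, N8-C1 and N9-C4. N8-N7 drops to a single bond, and C1-C4 is a double bond in the product.

What is new in that product, `C[N:8]1[CH:1]=[C:4](c2ccoc2)[N:9](C(=O)C(F)(F)F)[N:7]1C`? A ring of five atoms, N8, N7, N9, C4 and C1, with no formal charge on any atom. N8 and N7 each carry a methyl group, N9 the trifluoroacetyl group, C4 the furan ring and C1 its hydrogen.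

Gas phase, electronic energies, barriers from the separated molecules; the geometries come from B3LYP-D3(BJ)/def2-SVP. At B3LYP/def2-SVP this step's barrier is 16.3 kcal/mol, at B3LYP-D3(BJ)/def2-SVP 6.7 kcal/mol: a move by -9.6 kcal/mol. The 255 steps of its class computed alike show -8.8 kcal/mol in the median for that change, eight of ten between -10.2 kcal/mol and -7.4 kcal/mol: this step lies inside that span. In eight of ten or more of these steps the class's median, added to the barrier at B3LYP/def2-SVP, gave the barrier at B3LYP-D3(BJ)/def2-SVP to within 1.4 kcal/mol: on a next step of the class computed alike allow for that much. This step's own sum, 7.5 kcal/mol, misses its barrier at B3LYP-D3(BJ)/def2-SVP by 0.8 kcal/mol: within the allowance. With the geometries unchanged, a better level, ωB97M-V/def2-TZVP, gives this step a barrier of 15.8 kcal/mol.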